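`c1ccc(O[C:5](=[CH2:9])[CH2:1][S:4][C:8]#[N:2])cc1`

Ring first: at the saddle point the reacting atoms form a ring of six atoms, C1, S4, C8, N2, C9 and C5, in the step `c1ccc(O[C:5](=[CH2:9])[CH2:1][S:4][C:8]#[N:2])cc1>>c1ccc(O[C:5]([CH2:9][N:2]=[C:8]=[S:4])=[CH2:1])cc1`.

As drawn, from left to right, this step is a [3,3]-sigmatropic rearrangement of an allylic cyanate or thiocyanate to an isocyanate or isothiocyanate.

Reading the drawing: on the left, the methylene carbon C1 holds S4, S4 holds the cyano carbon C8, and C8 is triply bonded to N2. C5 carries the phenoxy oxygen and a double bond to the methylene end C9. On the right, N2 sits on C9, so N2-C9 forms and S4-C1 breaks. Along the carbon chain, C5-C9 drops to a single bond and C1-C5 rises to a double bond. At the other end, C8-S4 rises to a double bond, and N2-C8 is drawn double on the right.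

Open questions: how high is the barrier, what is the reaction energy, and how far do these two numbers differ from level to level?

The saddle point and the minima on both sides were optimised at B3LYP-D3(BJ)/def2-SVP, and each further level here is a single point on those geometries. The level here is B3LYP-D3(BJ)/def2-SVP in the gas phase and the kind of energy electronic energy, save where another is named; a barrier is measured from the reactant at its lowest located minimum. The calculation gives a 21.4 kcal/mol barrier in electronic energy above the reactant at its lowest located minimum at B3LYP-D3(BJ)/def2-SVP in the gas phase. Between the two ends of the step stands a reaction energy in electronic energy between the reactant and the product, each at its lowest located minimum at B3LYP-D3(BJ)/def2-SVP in the gas phase that comes to -12.0 kcal/mol.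

Now one functional with three basis sets, starting from M06-2X/6-31G(d). On those geometries the calculation yields a 28.2 kcal/mol barrier in electronic energy above the reactant at its lowest located minimum at M06-2X/6-31G(d)//B3LYP-D3(BJ)/def2-SVP in the gas phase. For the two ends, note a reaction energy in electronic energy between the reactant and the product, each at its lowest located minimum at M06-2X/6-31G(d)//B3LYP-D3(BJ)/def2-SVP in the gas phase that comes to -6.9 kcal/mol. With B3LYP-D3(BJ)/def2-SVP as the reference, M06-2X/6-31G(d)//B3LYP-D3(BJ)/def2-SVP gives a barrier, counted from the reactant at its lowest located minimum, that is 6.8 kcal/mol higher, in electronic energy in the gas phase.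

Second basis set, M06-2X/6-311+G(d,p). Here the step has a 28.6 kcal/mol barrier in electronic energy above the reactant at its lowest located minimum at M06-2X/6-311+G(d,p)//B3LYP-D3(BJ)/def2-SVP in the gas phase. Its two ends are separated by a reaction energy in electronic energy between the reactant and the product, each at its lowest located minimum at M06-2X/6-311+G(d,p)//B3LYP-D3(BJ)/def2-SVP in the gas phase that comes to -5.7 kcal/mol. With B3LYP-D3(BJ)/def2-SVP as the reference, M06-2X/6-311+G(d,p)//B3LYP-D3(BJ)/def2-SVP gives a barrier, counted from the reactant at its lowest located minimum, that is 7.2 kcal/mol higher, in electronic energy in the gas phase.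

Third basis set, M06-2X/def2-TZVP. Single points there come out as a 29.4 kcal/mol barrier in electronic energy above the reactant at its lowest located minimum at M06-2X/def2-TZVP//B3LYP-D3(BJ)/def2-SVP in the gas phase. Next to it goes a reaction energy in electronic energy between the reactant and the product, each at its lowest located minimum at M06-2X/def2-TZVP//B3LYP-D3(BJ)/def2-SVP in the gas phase that comes to -5.5 kcal/mol. With B3LYP-D3(BJ)/def2-SVP as the reference, M06-2X/def2-TZVP//B3LYP-D3(BJ)/def2-SVP gives a barrier, counted from the reactant at its lowest located minimum, that is 8.0 kcal/mol higher, in electronic energy in the gas phase.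

Two other functionals remain, beginning with PBE0-D3(BJ)/def2-TZVP. The step carries a 25.5 kcal/mol barrier in electronic energy above the reactant at its lowest located minimum at PBE0-D3(BJ)/def2-TZVP//B3LYP-D3(BJ)/def2-SVP in the gas phase. Write down also a reaction energy in electronic energy between the reactant and the product, each at its lowest located minimum at PBE0-D3(BJ)/def2-TZVP//B3LYP-D3(BJ)/def2-SVP in the gas phase that comes to -8.0 kcal/mol. With B3LYP-D3(BJ)/def2-SVP as the reference, PBE0-D3(BJ)/def2-TZVP//B3LYP-D3(BJ)/def2-SVP gives a barrier, counted from the reactant at its lowest located minimum, that is 4.1 kcal/mol higher, in electronic energy in the gas phase.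

Final entry in these notes: ωB97M-V/def2-TZVP. On the same geometries, next comes a 30.4 kcal/mol barrier in electronic energy above the reactant at its lowest located minimum at ωB97M-V/def2-TZVP//B3LYP-D3(BJ)/def2-SVP in the gas phase. Beside it stands a reaction energy in electronic energy between the reactant and the product, each at its lowest located minimum at ωB97M-V/def2-TZVP//B3LYP-D3(BJ)/def2-SVP in the gas phase that comes to -4.1 kcal/mol. With B3LYP-D3(BJ)/def2-SVP as the reference, ωB97M-V/def2-TZVP//B3LYP-D3(BJ)/def2-SVP gives a barrier, counted from the reactant at its lowest located minimum, that is 9.0 kcal/mol higher, in electronic energy in the gas phase.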